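The forecaster could see the two drawn structures, the atoms that react and the bonds that change; no energy, no length and no bond order of the calculation was before it. The reactant `[CH3:4][O:9][N:6](C)[N:8]=O` carries on the central nitrogen N6 a methyl group, a methoxy group and a nitroso group. In the labelled drawing `C[N:6]([N:8]=O)[O:9][CH3:4]` the methoxy oxygen is O9, its methyl carbon is C4, and the nitroso nitrogen is N8. The product `C[N:6]([N+:8](=O)[CH3:4])[O-:9]` has the same chain of heavy atoms around N6, but the methyl carbon C4 now stands on N8, which is drawn with a positive formal charge, and O9 is left on N6 with a negative formal charge. Two bonds must therefore change as drawn. C4-O9 breaks. C4-N8 forms. N6 is bonded to both O9 and N8 throughout, so the methyl group moves between two atoms that share one neighbour.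

From these structures the forecaster reasoned that C4, O9, N6 and N8 would have to close a small ring on the way. It pictured the migrating methyl group bound to both O9 and N8 at once, with its hydrogens spread flat across the line of migration. The forecaster argued that such a shift should be costly because the carbon could not be approached from its back side and the ring angles would be compressed. It thought that the old carbon-oxygen bond would have to give way largely while the new carbon-nitrogen bond could still offer no great strength. The forecaster judged that the separated charges of the product should find no support in a medium without solvent. It assumed further that the oxygen on N8 would make N8 a poor partner for the incoming methyl group, and that this should add to the cost. The barrier was expected to be high for all these reasons. For the geometry the forecaster concluded that both changing bonds should be stretched to roughly equal degree, that the distance to oxygen should be the shorter of the two, and that the transition state would be central.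

The geometry of the saddle point comes first. The bond that is given up starts from C4-O9 at 1.42 Å at the reactant end of the path. In the optimised saddle point the same contact appears as C4-O9 at 2.08 Å at the transition state. On this distance, the forecast of 1.97 Å for C4-O9 is 0.11 Å shorter than the calculated value and counts as a hit. The bond that is made ends as C4-N8 at 1.47 Å at the product end of the path. At the saddle point the calculation has C4-N8 at 2.16 Å at the transition state. The forecast of 2.02 Å for C4-N8 is 0.14 Å shorter than the calculated value and counts as a hit.

How far each bond has come is a question of bond orders, and here charges are IAO charges and bond orders are Wiberg bond orders in the IAO basis, at B3LYP-D3(BJ)/def2-SVP. The migrating carbon is found between C4-O9 with a bond order of 0.40 at the transition state and C4-N8 with a bond order of 0.35. Counted as progress, C4-O9 stands at 58% of its change in bond order, while C4-N8 stands at 36% of its change in bond order. The neighbouring bond of the bridge takes part as well, with N6-O9 with a bond order of 1.13. For the pair of bonds as a whole, the two forming and breaking bonds have made 47% of their change in bond order on average. Regarding the place of the saddle point on the path, the blind forecast that the transition state would be central holds: the saddle point is central.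

The charges tell where the electrons go during the shift. The oxygen begins as O9 with a charge of -0.27 e at the reactant end of the path and is found as O9 with a charge of -0.44 e at the transition state. The carbon in flight begins as C4 with a charge of -0.18 e at the reactant end of the path and is found as C4 with a charge of -0.26 e at the transition state.

What remains is the height of the saddle point. For the energies, the level is ωB97M-V/def2-TZVP//B3LYP-D3(BJ)/def2-SVP in the gas phase and the energies are given in electronic energy, unless something else is named; a barrier is counted from the minimum at the reactant end of the path. The two ends of the path are separated by a reaction energy in electronic energy between the minima at the two ends of the path at ωB97M-V/def2-TZVP//B3LYP-D3(BJ)/def2-SVP in the gas phase that comes to 0.8 kcal/mol. The methods can be set side by side: on the geometries optimised at B3LYP-D3(BJ)/def2-SVP, the saddle point's and those of the minima on both sides, the barrier in electronic energy above the minimum at the reactant end of the path in the gas phase comes to 49.3 kcal/mol at B3LYP-D3(BJ)/def2-SVP, 59.0 kcal/mol at M06-2X/def2-TZVP and 55.3 kcal/mol at ωB97M-V/def2-TZVP. With respect to that last figure, the blind forecast of 50.0 kcal/mol for the barrier in electronic energy above the minimum at the reactant end of the path at ωB97M-V/def2-TZVP//B3LYP-D3(BJ)/def2-SVP in the gas phase lies 5.3 kcal/mol under the calculated value.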